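`O=C[C:2]([O:3][CH2:5][CH:1]=[CH2:7])=[CH2:4]`

C4-C7 forms and O3-C5 breaks in the step `O=C[C:2]([O:3][CH2:5][CH:1]=[CH2:7])=[CH2:4]>>O=C[C:2](=[O:3])[CH2:4][CH2:7][CH:1]=[CH2:5]`. In the same step, C2-O3 rises to a double bond, C5-C1 rises to a double bond, C4-C2 drops to a single bond and C1-C7 drops to a single bond. The reactant, `[CH2:7]=[CH:1][CH2:5][O:3][C:2](=[CH2:4])C=O`, is an open-chain ether in which one oxygen atom, O3, links two carbon fragments. On one side of O3 stands C2, a carbon with no hydrogen atom: it carries a double bond to the methylene end C4 and, as its third substituent, a formyl group. On the other side of O3 stands C5, a methylene carbon joined to C1, and C1 bears one hydrogen atom and a double bond to the methylene end C7. The reacting atoms therefore make up the chain C4, C2, O3, C5, C1, C7, with a carbon-carbon double bond at each end. The formyl group is the one substituent on these six atoms; every other position on them carries hydrogen. It sits on C2, next to both O3 and C4, and no bond of the formyl group is among those that change. Joining the two ends of the chain gives a ring of six atoms at the transition state, and this ring is boat-shaped. The product, `[CH2:5]=[CH:1][CH2:7][CH2:4][C:2](=[O:3])C=O`, is an open chain of six carbon atoms with no ether oxygen. O3 is now the oxygen of a ketone group at C2. The formyl group remains on C2, so the ketone and aldehyde groups stand on adjacent carbons. C4 and C7 are two adjacent methylene carbons that link C2 to C1. C1 still bears its hydrogen atom, and C5, which carried O3 in the reactant, is the methylene end of a terminal double bond.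

A card of this reaction's class is counted over 45 reactions that we have computed ourselves, each with a path that joins its two ends; each is, as drawn, a Claisen-type [3,3]-sigmatropic rearrangement of an allyl vinyl or allyl aryl ether, sulfide or amine; all of them are computed here along the path that passes through a boat-shaped saddle point, and start from an allyl vinyl ether with at most one group, at position 2. A barrier counts from the minimum at the reactant end of the path; all energies are electronic, at ωB97M-V/def2-TZVP//B3LYP-D3(BJ)/def2-SVP in the gas phase. On the card the middle eight tenths of the barriers run from 26.7 kcal/mol to 35.8 kcal/mol, around a median of 33.2 kcal/mol. As an estimate for a member left out, the median of the others has a mean absolute error of 2.0 kcal/mol; for 62% of the members it lies within two kcal/mol. The card's estimate for this reaction, made without it, comes to 33.1 kcal/mol. Its calculated barrier is 35.2 kcal/mol. Against the card's middle eight tenths this barrier lies inside the span. At 2.1 kcal/mol too low, the estimate's miss is about as large as the card's mean error of 2.0 kcal/mol. At the saddle point, C4-C7 measures 2.39 Å to 2.53 Å in eight of ten of the card's reactions, 2.40 Å by the card's estimate and 2.36 Å in the calculation; O3-C5 measures 1.92 Å to 1.97 Å in eight of ten of the card's reactions, 1.94 Å by the card's estimate and 1.97 Å in the calculation. As judged by how far its bonds have changed, the saddle point is central.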